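I start with the drawing. `C/[N:4]=[N+:3](\C)[N-:8]c1ccccc1F` is a chain of three nitrogens: N4, N3, N8. N4 carries a methyl group and a double bond to N3. N3 stands in the middle, carries the second methyl group and has the formal positive charge. N8 has the formal negative charge and carries a phenyl ring. That ring has a fluorine on the carbon next to the one bonded to N8. The partner is `[CH:5]#[C:9]C`, propyne. Its triple bond joins C5 and C9. C5 carries one hydrogen. C9 carries a methyl group.

Each end of the nitrogen chain must meet one alkyne carbon. I see two ways to pair them. On path 2 the new bonds are N4-C9 and N8-C5. Written out, path 2 is `C/[N:4]=[N+:3](\C)[N-:8]c1ccccc1F.C[C:9]#[CH:5]>>C[N:4]1[N:3](C)[N:8](c2ccccc2F)[CH:5]=[C:9]1C`. On path 1 the new bonds are N4-C5 and N8-C9. Written out, path 1 is `C/[N:4]=[N+:3](\C)[N-:8]c1ccccc1F.C[C:9]#[CH:5]>>C[N:4]1[N:3](C)[N:8](c2ccccc2F)[C:9](C)=[CH:5]1`. Both pairings close a five-membered ring. The products differ in where the methyl group on the ring double bond stands relative to the aryl nitrogen: `C[C:9]1=[CH:5][N:8](c2ccccc2F)[N:3](C)[N:4]1C` against `C[C:9]1=[CH:5][N:4](C)[N:3](C)[N:8]1c1ccccc1F`. In both, N4-N3 drops to a single bond. In both, the triple bond between C5 and C9 becomes the ring double bond.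

What would one expect from these structures? The forecaster reasoned that path 1 would force the aryl ring and the methyl group on C9 towards each other. It reasoned that path 2 would pair N8 with the bare C5 and that this would distribute the groups better. The forecaster argued that N8 would be the nucleophilic end of the chain. The forecaster thought that C5 would be the better acceptor since the methyl group should push electron density towards C9, but this is probably mistaken, as the methyl group makes the far carbon, C5, the more electron-rich one. On the forecaster's premise, the N8-C5 contact should then be favoured on electronic grounds as well. The forecaster expected that path 2 would have the lower barrier.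

What follows is electronic energy at ωB97M-V/def2-TZVP on geometries from B3LYP-D3(BJ)/def2-SVP in the gas phase wherever nothing else is named, with each barrier counted from the separated molecules. The blind forecast that path 2 would have the lower barrier does not hold: the barrier in electronic energy above the separated molecules at ωB97M-V/def2-TZVP//B3LYP-D3(BJ)/def2-SVP in the gas phase on path 2, 16.5 kcal/mol, and that on path 1, 17.0 kcal/mol, are about the same.

Now I go to the transition states, one path at a time. At each, the reacting atoms form a ring of five atoms. The charges are IAO charges and the bond orders are of Wiberg's kind, in the IAO basis, at B3LYP-D3(BJ)/def2-SVP. I take path 2 now. Its transition state has lengths of 2.12 Å for N4-C9 and 2.16 Å for N8-C5 at the transition state of path 2. At the transition state of path 2, N4-C9 and N8-C5 are about equally far along. I turn to path 1. N4-C5 at the transition state of path 1, 2.01 Å, is shorter than N8-C9, 2.31 Å. I note those two lengths and move on. How far along the way do the two saddle points stand? The transition state is early in both paths.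

Now I put the two barriers side by side. The barrier in electronic energy above the separated molecules at ωB97M-V/def2-TZVP//B3LYP-D3(BJ)/def2-SVP in the gas phase of path 1 and that of path 2 lie 0.5 kcal/mol apart, which counts as about the same. Path 2 and path 1 lie too close to name a winner.

Next question: where do the two transition states differ in charge? I begin at the methylated end of the chain. The charge on N4 at the transition state of path 1, -0.21 e, is more positive than that at the transition state of path 2, -0.24 e. Then I go to the end with the fluorinated ring. The charge on N8 at the transition state of path 1, -0.25 e, is more negative than that at the transition state of path 2, -0.22 e. Then I check the alkyne carbons. Path 2 has -0.22 e on C5 at the transition state of path 2 and -0.02 e on C9. Path 1 has -0.21 e on C5 at the transition state of path 1 and -0.03 e on C9.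

I now go on to the two ring products. The reaction energy in electronic energy between the separate, relaxed molecules of the two sides at ωB97M-V/def2-TZVP//B3LYP-D3(BJ)/def2-SVP in the gas phase on path 2, -57.2 kcal/mol, is lower than that on path 1, -55.7 kcal/mol. I close with the barriers from the calculation that supplied the geometries. The barrier in electronic energy above the separated molecules at B3LYP-D3(BJ)/def2-SVP in the gas phase on path 2, 13.1 kcal/mol, and that on path 1, 12.6 kcal/mol, are about the same.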